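`N[C:6](=O)[O:9][C:7]1(O)C[O:3]1`

A ring of four reacting atoms, C6, O9, C7 and O3, marks the saddle point of the step `N[C:6](=O)[O:9][C:7]1(O)C[O:3]1>>N[C:6](=O)[O:3]C[C:7](O)=[O:9]`. A carbon-oxygen bond forms, two carbon-oxygen bonds break and a carbon-oxygen single bond becomes a double bond: this pattern the step shares with the other members of its class, steps that start from one molecule, all from two public data sets, all recomputed at one level. The class takes in which changing bonds share an atom and leaves out all else in a structure; in size the members go up to 10 non-hydrogen atoms.

The reactant `N[C:6](=O)[O:9][C:7]1(O)C[O:3]1` is a carbamate joined through its single-bonded oxygen to a three-membered oxirane ring. The carbonyl carbon C6 bears an amino group, a doubly bonded oxygen and O9. O9 links C6 to C7, and C7 is a ring carbon. The three-membered ring consists of C7, a methylene carbon and O3. Besides O9 and O3, C7 bears a hydroxyl group and the ring methylene carbon. Each of the two reacting oxygens has two single bonds to carbon in the reactant: O9 to C6 and C7, O3 to C7 and the methylene carbon. No atom carries a formal charge in either structure.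

In the step, C6-O9 breaks and the new bond C6-O3 forms, which places the carbamoyl group on the other oxygen. C7-O3 breaks, and the three-membered ring opens. C7-O9 rises to a double bond. The product `N[C:6](=O)[O:3]C[C:7](=[O:9])O` is an open chain with two new functions: a carboxylic acid at C7, which bears the hydroxyl group and the double bond to O9, and a carbamate in which O3 joins C6 to the methylene carbon.

In this class one molecule passes through the saddle point; level, geometries and harmonic frequencies: B3LYP-D3(BJ)/def2-SVP; an ideal gas, 298.15 K, 1 atm; barriers count from the minimum at the reactant end of the path. To reach a free energy of activation the electronic barrier is corrected for zero-point energy, for thermal enthalpy and, through minus the temperature times its change, for entropy. A correction of -1.1 kcal/mol leads from this step's barrier of 39.6 kcal/mol in electronic energy to 38.5 kcal/mol in free energy. -2.1 kcal/mol is the median correction over 110 of the class's steps, and -3.4 kcal/mol to -0.9 kcal/mol holds four in five of them; the step told here lies inside that range. With only the electronic barrier of a further step in hand: take off 2.1 kcal/mol, keep 1.3 kcal/mol as margin; at least four of five counted steps lay inside. Here: 39.6 kcal/mol less 2.1 kcal/mol leaves 37.5 kcal/mol, against 38.5 kcal/mol computed: 1.0 kcal/mol apart, inside the margin.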